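How high is the barrier of this step, and what does that one number count?

Let us take it slowly and look at the drawing first: `C[C:9](=[CH2:3])/[C:6](C(F)(F)F)=[CH:8]\[CH3:2]>>C/[C:9]([CH3:3])=[C:6](\C(F)(F)F)[CH:8]=[CH2:2]`. C6 carries the trifluoromethyl group and C9 carries a methyl group. H2 sits on the methyl carbon C2, which is joined to C8, and C3 is the methylene end on C9. The H2-C2 bond breaks and H2-C3 forms. C2-C8 rises to a double bond and C6-C9 rises to a double bond, while C8-C6 drops to a single bond and C9-C3 drops to a single bond.

As drawn, from left to right, this step is a [1,5]-sigmatropic hydrogen shift.

What should such a step cost? The forecaster reasoned from a simple hydrocarbon diene as its parent case. It thought that the trifluoromethyl group on C6 would withdraw electron density and slightly ease the cyclic transition state. It reasoned that the methyl on C9 and the trifluoromethyl group would be pushed into the plane at some cost. It judged that these effects would roughly cancel. The forecaster expected a barrier close to the parent value.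

And the two ends of the step? The forecaster reasoned that the count of alkyl groups on alkene carbons was equal on both sides. It thought that the methyl cis to the trifluoromethyl group in the product would cost a little. It argued that gathering substitution on one alkene would pay that back slightly. It expected a nearly thermoneutral step, very slightly downhill.

Now to your second question, what the number counts: the level is ωB97M-V/def2-TZVP//B3LYP-D3(BJ)/def2-SVP in the gas phase, the energies are given in electronic energy and a barrier is counted from the reactant at its lowest located minimum, unless something else is named. For this saddle point the calculation arrives at a 38.9 kcal/mol barrier above the reactant at its lowest located minimum, in electronic energy at ωB97M-V/def2-TZVP//B3LYP-D3(BJ)/def2-SVP in the gas phase.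

The blind forecast of 36.0 kcal/mol for the barrier in electronic energy above the reactant at its lowest located minimum at ωB97M-V/def2-TZVP//B3LYP-D3(BJ)/def2-SVP in the gas phase proved 2.9 kcal/mol too low.

Now keep the structures and change the method: level after level on the same structures (the saddle point and the minima on both sides, from B3LYP-D3(BJ)/def2-SVP), the barrier in electronic energy above the reactant at its lowest located minimum in the gas phase reads 34.6 kcal/mol at B3LYP-D3(BJ)/def2-SVP, 38.4 kcal/mol at M06-2X/6-311+G(d,p), 38.4 kcal/mol at M06-2X/6-31G(d), 37.2 kcal/mol at ωB97X-D/def2-SVP and 38.9 kcal/mol at ωB97M-V/def2-TZVP. Seen from the level that supplied the geometries, going from B3LYP-D3(BJ)/def2-SVP to ωB97X-D/def2-SVP//B3LYP-D3(BJ)/def2-SVP, in electronic energy in the gas phase, raises the barrier, counted from the reactant at its lowest located minimum, by 2.6 kcal/mol. From that same starting point, going from B3LYP-D3(BJ)/def2-SVP to M06-2X/6-31G(d)//B3LYP-D3(BJ)/def2-SVP, in electronic energy in the gas phase, raises the barrier, counted from the reactant at its lowest located minimum, by 3.8 kcal/mol. A third comparison completes the set: going from B3LYP-D3(BJ)/def2-SVP to M06-2X/6-311+G(d,p)//B3LYP-D3(BJ)/def2-SVP, in electronic energy in the gas phase, raises the barrier, counted from the reactant at its lowest located minimum, by 3.8 kcal/mol.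

Where does the step lead? The path ends at a 2.7 kcal/mol reaction energy between the minima at the two ends of the path, in electronic energy at ωB97M-V/def2-TZVP//B3LYP-D3(BJ)/def2-SVP in the gas phase. The geometry's own level gives a 2.7 kcal/mol reaction energy between the minima at the two ends of the path, in electronic energy at B3LYP-D3(BJ)/def2-SVP in the gas phase. Counting each species on its own gives a 2.7 kcal/mol reaction energy between the reactant and the product, each at its lowest located minimum, in electronic energy at ωB97M-V/def2-TZVP//B3LYP-D3(BJ)/def2-SVP in the gas phase.

The blind forecast of -1.5 kcal/mol for the reaction energy in electronic energy between the reactant and the product, each at its lowest located minimum at ωB97M-V/def2-TZVP//B3LYP-D3(BJ)/def2-SVP in the gas phase proved 4.2 kcal/mol too low.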